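Opening look at the structures: `C=[CH:3][NH:6][C:8](=O)[NH:2]N>>C=[CH:3][NH:2]N.O=[C:8]=[NH:6]`. The forecaster thought at once of a concerted rearrangement with four centres. Reading the drawing atom by atom: C3 is the vinyl carbon bonded to N6; N6 is bonded to the carbonyl carbon C8; C8 is bonded to N2, and N2 carries a terminal amino group. The two fragments on the right are `C=[CH:3][NH:2]N` and `[NH:6]=[C:8]=O`. Across the arrow, N2-C3 forms, N6-C3 breaks and N2-C8 breaks. N6-C8 rises to a double bond. So two bonds break and one forms.

The forecaster pictured C3 passing from N6 to N2 in one move, with C8 and N6 leaving as one fragment. The forecaster assumed a cyclic arrangement of the four atoms N2, C8, N6 and C3. It reasoned that a trigonal vinyl carbon would be a poor geometric and electronic match for a shift across such a ring. It reasoned that such shifts would be expensive because the vinyl carbon would have to face two nitrogens at once. The forecaster thought that the carbonyl oxygen and the lone pair on N6 would help somewhat, but it judged that neither could cancel that cost. The barrier was expected to lie in the range of forbidden four-centre migrations.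

The forecaster argued that the step would be clearly uphill in energy. It concluded that an uphill concerted step with two bonds breaking would have a late transition state. The forecaster pictured N6-C3 as largely gone by that point. N2-C8 was expected to be well stretched but partly intact, because the departing fragment would gain its stabilisation only once C3 had settled on N2. Both breaking bonds should stand long at the top, in the forecaster's view.

Now the calculation, beginning with the energies. Unless something else is named, an energy here is an electronic energy at ωB97M-V/def2-TZVP on geometries from B3LYP-D3(BJ)/def2-SVP in the gas phase, and a barrier is counted from the minimum at the reactant end of the path. As to the course of the path, the path has a single stage. Between its two ends the step carries a reaction energy of 11.7 kcal/mol in electronic energy between the minima at the two ends of the path at ωB97M-V/def2-TZVP//B3LYP-D3(BJ)/def2-SVP in the gas phase. How high is the climb? The calculation gives a 64.3 kcal/mol barrier in electronic energy above the minimum at the reactant end of the path at ωB97M-V/def2-TZVP//B3LYP-D3(BJ)/def2-SVP in the gas phase. The blind forecast of 54.0 kcal/mol for the barrier in electronic energy above the minimum at the reactant end of the path at ωB97M-V/def2-TZVP//B3LYP-D3(BJ)/def2-SVP in the gas phase lies 10.3 kcal/mol under the calculated value.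

On to the geometry, one bond at a time, each length beside where it started. Take the bond from N6 to the vinyl carbon. The path opens with N6-C3 at 1.39 Å at the reactant end of the path and then passes through N6-C3 at 1.78 Å at the transition state. The forecast of 1.98 Å for N6-C3 is 0.20 Å longer than the calculated value.

Now the other bond that breaks, the one joining the hydrazine part to the carbonyl carbon. Here the path opens with N2-C8 at 1.39 Å at the reactant end of the path and then passes through N2-C8 at 1.55 Å at the transition state. The forecast of 1.85 Å for N2-C8 is 0.30 Å longer than the calculated value.

The third length belongs to the bond that forms. The path shows N2-C3 at 1.63 Å and ends with N2-C3 at 1.37 Å at the product end of the path. Side by side, N2-C3 at the transition state, 1.63 Å, is shorter than N6-C3, 1.78 Å. For the two breaking bonds, N6-C3 at the transition state, 1.78 Å, is longer than N2-C8, 1.55 Å.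

Lengths alone leave the bonding open, so bond orders and charges come next. Bond orders are Wiberg bond orders in the IAO basis and charges are IAO charges, at B3LYP-D3(BJ)/def2-SVP. The three bonds on the list of forming and breaking carry a bond order of 0.73 for N2-C3 at the transition state, a bond order of 0.55 for N6-C3 and a bond order of 0.75 for N2-C8. The fourth bond of the ring comes with a bond order of 1.41 for N6-C8. Within the breaking pair, the bond order of N6-C3 at the transition state, 0.55, is smaller than that of N2-C8, 0.75.

Charges go atom by atom, each as a pair of values. The vinyl carbon shows -0.03 e on C3 at the reactant end of the path and then 0.06 e on C3 at the transition state. The nitrogen it starts on shows -0.33 e on N6 at the reactant end of the path and then -0.45 e on N6 at the transition state. The carbonyl carbon shows 0.48 e on C8 at the reactant end of the path and then 0.47 e on C8 at the transition state. The nitrogen at the other corner of the ring shows -0.28 e on N2 at the reactant end of the path and then -0.09 e on N2 at the transition state.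

How far has each bond come at the top of the climb? N2-C3 stands at 61% of its change in bond order. N6-C3 stands at 51% of its change in bond order. N2-C8 stands at 33% of its change in bond order. At the transition state, N2-C3 is further along than N2-C8. The three forming and breaking bonds have made 48% of their change in bond order on average at the transition state, with a synchronicity of 0.84 at the transition state. As for the overall position, the blind forecast that the transition state would be late does not hold: the transition state is central.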